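In `C[C@:4]12[CH:11]=[CH:6][C@H:5]([C:10](=O)[O:3]1)[C:9](CO)=[CH:2]2>>C[c:4]1[cH:11][cH:6][cH:5][c:9](CO)[cH:2]1.O=[C:10]=[O:3]` the bonds that have to break are C5-C10 and C4-O3, and no pair of atoms that stands apart on the left has to be joined. The step drawn here, read from left to right, is a retro-Diels-Alder loss of carbon dioxide from the bicyclic adduct of a 2-pyrone and an alkyne.

What is the one molecule on the left? `C[C@:4]12[CH:11]=[CH:6][C@H:5]([C:10](=O)[O:3]1)[C:9](CO)=[CH:2]2` has C4 and C5 as its bridgeheads, linked by three bridges of two atoms each: the alkene bridge of C11 and C6, the alkene bridge of C2 and C9, and the lactone bridge of O3 and C10.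

What sits at the reacting atoms? C4 carries a methyl group besides O3, C11 and C2. C5 carries a hydrogen besides C10, C6 and C9. C10 carries a carbonyl oxygen besides O3 and C5. C9, next to C5, bears a hydroxymethyl group.

What stands on the right? `C[c:4]1[cH:11][cH:6][cH:5][c:9](CO)[cH:2]1` is a benzene ring with the methyl group on C4 and the hydroxymethyl group on C9, and C2 between them. `O=[C:10]=[O:3]` is carbon dioxide, built from C10, O3 and the carbonyl oxygen, and O3-C10 rises to a double bond.

How do the ring bonds differ as drawn? C6-C11 and C9-C2 are double on the left, C5-C6, C5-C9, C11-C4 and C4-C2 single, and on the right each of them is a bond of the benzene ring.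

By reaction energy is meant the difference between the separate, relaxed molecules of the two sides; all energies are electronic energies in the gas phase; both levels are run on one set of geometries, from B3LYP-D3(BJ)/def2-SVP. The reaction energy of this step is -50.4 kcal/mol at B3LYP/def2-SVP, -44.6 kcal/mol at B3LYP-D3(BJ)/def2-SVP; that is a shift of +5.8 kcal/mol. In this class, with 367 steps counted, the median shift is +5.7 kcal/mol and eight of ten fall between +5.4 kcal/mol and +6.4 kcal/mol; this step is among those counted and lies inside that span. For a further step in this class, add 5.7 kcal/mol to its reaction energy at B3LYP/def2-SVP to estimate the one at B3LYP-D3(BJ)/def2-SVP, allowing 0.7 kcal/mol, that span's farthest reach from its median; what the margin covers is the shift's spread among the counted steps, not the error of either level. On this step: -50.4 kcal/mol plus 5.7 kcal/mol gives -44.7 kcal/mol; at B3LYP-D3(BJ)/def2-SVP the calculation gives -44.6 kcal/mol, a gap of 0.1 kcal/mol, inside the margin.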